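In the reaction `C[C:7]1=[CH:4][C@H:8]2[C:11](=O)[O:5][C@@H:2]1[CH:6]=[C:10]2c1ccccc1>>O=[C:11]=[O:5].C[c:7]1[cH:2][cH:6][c:10](-c2ccccc2)[cH:8][cH:4]1`, the two carbons that lose a bond, C2 and C8, are bridgeheads that each bear one hydrogen; C2 is bonded to the methyl-bearing C7 and to C6, and C8 is bonded to C4 and to the phenyl-bearing C10. The step drawn here, read from left to right, is a retro-Diels-Alder loss of carbon dioxide from the bicyclic adduct of a 2-pyrone and an alkyne. Three bridges of two atoms each join C2 and C8 in the reactant `C[C:7]1=[CH:4][C@H:8]2[C:11](=O)[O:5][C@@H:2]1[CH:6]=[C:10]2c1ccccc1`. One is the ring ester, running from C2 through O5 to the carbonyl carbon C11 and on to C8. Another is the C4-C7 double bond, with the methyl group on C7 and a hydrogen on C4. The third is the C6-C10 double bond, with the phenyl group on C10 and a hydrogen on C6. The two carbon bridges and the bridgeheads make up a six-membered carbocycle that holds both of these double bonds. Two bonds break, C8-C11 and C2-O5, and they release the ester bridge as one molecule. In that molecule, carbon dioxide `O=[C:11]=[O:5]`, the O5-C11 bond rises to a double bond, and C11 bears its two oxygens alone. The carbocycle becomes the benzene ring of `C[c:7]1[cH:2][cH:6][c:10](-c2ccccc2)[cH:8][cH:4]1`, in which C2 and C8 now bear one hydrogen and two ring neighbours each. The geometries come from B3LYP-D3(BJ)/def2-SVP; the barriers, electronic energies in the gas phase, count from the reactant at its lowest located minimum. This step's barrier is 19.3 kcal/mol at M06-2X/def2-TZVP and 18.8 kcal/mol at ωB97M-V/def2-TZVP: it moves by -0.5 kcal/mol. In its class, 357 steps computed alike, the same change comes to -0.4 kcal/mol in the median and to between -0.7 kcal/mol and -0.1 kcal/mol in eight of ten: this step lies inside that span. A next step of this class computed alike: its barrier at M06-2X/def2-TZVP plus the class's median, give or take 0.3 kcal/mol, is what to expect at ωB97M-V/def2-TZVP: it held in eight of ten or more of these steps. If nothing is added, this step's barrier at M06-2X/def2-TZVP is 0.5 kcal/mol off the one at ωB97M-V/def2-TZVP; the class's median added gives a sum of 18.9 kcal/mol, 0.1 kcal/mol away: within the allowance. This step is itself among the 357 steps counted.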